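As drawn, the ring of `O=c1o[cH:6][cH:7][cH:8][c:9]1C(F)(F)F` carries a trifluoromethyl group on C9, which also adjoins the lactone carbonyl carbon, while C6 is bonded to the ring oxygen. C7 and C8 each bear a hydrogen and link these two ends. In the partner `C[C:4]#[C:3]C=O`, C3 holds the aldehyde group and C4 a methyl group. The step gives `C[C:4]1=[C:3](C=O)[C@:9]2(C(F)(F)F)[CH:8]=[CH:7][C@H:6]1OC2=O`: the bonds C9-C3 and C6-C4 are new bonds, C8-C7 rises to a double bond, C3-C4 drops from a triple to a double bond, C6-C7 and C9-C8 drop to single bonds, and the lactone unit remains in the product as a bridge. No atom leaves.

From the structures alone, the forecaster pictured a single cycloaddition between the four-carbon unit of the ring and the alkyne. It reasoned that bending the linear alkyne would cost energy on the way to the saddle point, and that the ring would give up part of its conjugative stabilisation as well. Against this, the forecaster judged both reactants to be electronically activated and the alkyne partner to be small, so the barrier was expected to lie somewhat below that of an unsubstituted pair. For the energy of reaction, the forecaster argued that the trade of pi bonds for sigma bonds should release energy, but that the bridged lactone and the spent conjugation would take back a part of it.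

A convention comes before any value: barriers are counted from the separated molecules; unless something else is named they are given in electronic energy, in the gas phase, at ωB97M-V/def2-TZVP//B3LYP-D3(BJ)/def2-SVP. For this saddle point the calculation gives a barrier of 24.2 kcal/mol in electronic energy above the separated molecules at ωB97M-V/def2-TZVP//B3LYP-D3(BJ)/def2-SVP in the gas phase. On the height of the climb, the blind forecast of 24.0 kcal/mol for the barrier in electronic energy above the separated molecules at ωB97M-V/def2-TZVP//B3LYP-D3(BJ)/def2-SVP in the gas phase was 0.2 kcal/mol too low, which counts as a hit. The product side is described by a -39.0 kcal/mol reaction energy in electronic energy between the separate, relaxed molecules of the two sides at ωB97M-V/def2-TZVP//B3LYP-D3(BJ)/def2-SVP in the gas phase. The blind forecast of -22.0 kcal/mol for the reaction energy in electronic energy between the separate, relaxed molecules of the two sides at ωB97M-V/def2-TZVP//B3LYP-D3(BJ)/def2-SVP in the gas phase was 17.0 kcal/mol too high.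

The same stationary points can be re-evaluated with other functionals: on the geometries optimised at B3LYP-D3(BJ)/def2-SVP, the saddle point's and those of the minima on both sides, the barrier in electronic energy above the separated molecules in the gas phase comes to 19.6 kcal/mol at B3LYP-D3(BJ)/def2-SVP, 24.9 kcal/mol at M06-2X/def2-TZVP, 17.4 kcal/mol at PBE0-D3(BJ)/def2-SVP and 24.2 kcal/mol at ωB97M-V/def2-TZVP. Referred to the level of the geometries, two shifts are available. Set against B3LYP-D3(BJ)/def2-SVP, M06-2X/def2-TZVP//B3LYP-D3(BJ)/def2-SVP raises the barrier, counted from the separated molecules, by 5.3 kcal/mol, both in electronic energy in the gas phase. Set against B3LYP-D3(BJ)/def2-SVP, PBE0-D3(BJ)/def2-SVP//B3LYP-D3(BJ)/def2-SVP lowers the barrier, counted from the separated molecules, by 2.2 kcal/mol, both in electronic energy in the gas phase.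

The continuum media come next, beginning with acetonitrile: going from the gas phase to a conductor-like polarizable continuum model of acetonitrile at B3LYP-D3(BJ)/def2-SVP, in electronic energy, moves the barrier, counted from the separated molecules, by 0.6 kcal/mol, which counts as about the same. With the second model of that solvent, going from the gas phase to the SMD (solvation model based on density) continuum model of acetonitrile at B3LYP-D3(BJ)/def2-SVP, in electronic energy, moves the barrier, counted from the separated molecules, by 0.3 kcal/mol, which counts as about the same. Turning to toluene, going from the gas phase to a conductor-like polarizable continuum model of toluene at B3LYP-D3(BJ)/def2-SVP, in electronic energy, moves the barrier, counted from the separated molecules, by 0.4 kcal/mol, which counts as about the same. Going from the gas phase to the SMD (solvation model based on density) continuum model of toluene at B3LYP-D3(BJ)/def2-SVP, in electronic energy, moves the barrier, counted from the separated molecules, by 0.8 kcal/mol, which counts as about the same.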